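`C[C-:9](O)/[NH+:7]=[CH:8]\N.C[CH3:6]`

Bonds to make and break: C9-C6, C8-H6 and C6-H6, all in `C[C-:9](O)/[NH+:7]=[CH:8]\N.C[CH3:6]>>C[C:9](O)([NH:7][CH2:8]N)[CH2:6]C`. Sorted by what happens to the bonds, this step stands with steps that start from two molecules, from a public data set, recomputed at one level, in which likewise a carbon-carbon bond forms, a carbon-hydrogen bond forms, a carbon-hydrogen bond breaks and a carbon-nitrogen double bond becomes a single bond. Membership goes by the changing bonds and by which of them share an atom, not by what else the molecules bear; the largest member has 10 non-hydrogen atoms.

One molecule is an open chain of six non-hydrogen atoms. C9 carries the formal negative charge and bears a methyl group, a hydroxyl group and N7. N7 carries the formal positive charge, bears one hydrogen and is double-bonded to C8. C8 bears one hydrogen and an amino group. The two formal charges cancel, and the molecule is neutral overall. The other molecule is ethane: C6 is one of its two carbons, and H6 is one of the three hydrogens on C6. C9 and C8 are the two atoms flanking N7, and ethane is split across them. C9-C6 forms, C8-H6 forms, C6-H6 breaks, and C8-N7 drops to a single bond. In the product, C9 is an uncharged carbon with four substituents: methyl, hydroxyl, N7 and a new ethyl group attached through C6. N7 is an uncharged amine nitrogen, and C8 is a methylene carbon between N7 and the amino group, with the former H6 as one of its two hydrogens.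

The two barriers are taken from the separated molecules; one level serves throughout, B3LYP-D3(BJ)/def2-SVP in the gas phase, for geometries and harmonic frequencies too; in this class two molecules meet at the saddle point. A barrier with zero-point energy is the electronic barrier plus the change in the energy that vibrations retain at absolute zero. With zero-point energy the barrier of this step reads 28.5 kcal/mol, in electronic energy 30.1 kcal/mol: they differ by the correction, -1.6 kcal/mol. -0.9 kcal/mol is the median correction over 64 of the class's steps, and -1.6 kcal/mol to -0.2 kcal/mol holds four in five of them; the step told here lies at the lower end of that range. With only the electronic barrier of a further step in hand: take off 0.9 kcal/mol, keep 0.7 kcal/mol as margin; at least four of five counted steps lay inside. Here: 30.1 kcal/mol less 0.9 kcal/mol leaves 29.2 kcal/mol, against 28.5 kcal/mol computed: 0.7 kcal/mol apart, inside the margin.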